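Start at the reactant end of the path, with two partners side by side on the page: the anion `COC[S-:1]` and the disulfide `CC(C)[S:5][S:8]C`. The step as drawn is `COC[S-:1].CC(C)[S:5][S:8]C>>COC[S:1][S:5]C(C)C.C[S-:8]`. The anion is built from a methyl group, an oxygen, a methylene group and S1, which carries the negative charge. The oxygen stands one carbon away from S1 and takes no part in the bonds that change. In the disulfide, S5 bears the isopropyl group and S8 bears the methyl group. On the right-hand side, S1 and S5 are joined in the new disulfide `COC[S:1][S:5]C(C)C`, and S8 carries the negative charge in `C[S-:8]`. S1 goes to S5, the sulfur with the isopropyl group, and S8 goes off with the methyl group. So the bookkeeping is short: S1-S5 forms, S5-S8 breaks, and every carbon-sulfur bond and both carbon-oxygen bonds stay as drawn. One negative charge goes in and one comes out.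

The step drawn here, read from left to right, is a thiol-disulfide exchange, in which a thiolate attacks one sulfur of a disulfide and the other sulfur leaves as a thiolate. This calculation treats one thiolate anion and one disulfide in a continuum model of the solvent, with no explicit solvent molecule and with no thiol or added base.

Two conventions for what comes. Unless something else is named, an energy here is an electronic energy at B3LYP-D3(BJ)/ma-def2-SVP (with p functions on hydrogen) in a conductor-like polarizable continuum model of water and a barrier is counted from the complex of the two partners; the geometries were optimised in that medium too. By bond order is meant the Wiberg bond order in the IAO basis.

The atoms to read are S1, S5 and S8. At 1% of the stretch of the path in which the bonds change, the electronic energy at B3LYP-D3(BJ)/ma-def2-SVP (with p functions on hydrogen) in a conductor-like polarizable continuum model of water is 2.5 kcal/mol above the complex of the two partners, with S1-S5 at 3.38 Å (bond order 0.05), S5-S8 at 2.12 Å (0.95). S1-S5 and S5-S8 are the two bonds to keep an eye on from here.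

Where on this stretch does the transition state lie? The transition state is reached at 60% of the stretch of the path in which the bonds change. How high is the climb to that point? The calculation finds a barrier that comes to 7.6 kcal/mol above the complex of the two partners, in electronic energy at B3LYP-D3(BJ)/ma-def2-SVP (with p functions on hydrogen) in a conductor-like polarizable continuum model of water. Beside it stands a barrier that comes to 15.4 kcal/mol above the complex of the two partners, in electronic energy at ωB97M-V/def2-TZVP//B3LYP-D3(BJ)/ma-def2-SVP (with p functions on hydrogen) in a conductor-like polarizable continuum model of water.

How far have the two bonds come at that point, counted by bond order? The two forming and breaking bonds have made 57% of their change in bond order at the transition state, on average: by that measure (under 40% early, over 60% late) it is central; where it lies on the way, in per cent of the stretch, is another measure. The path runs in two stages through a single transition state, with no minimum between them.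

Do S1-S5 and S5-S8 change one after the other, or in one go? Along the path S5-S8 and S1-S5 change together. For each bond taken alone, the midpoint of its change can be placed on the same stretch. S1-S5 reaches half of its change at 57% of the stretch of the path in which the bonds change, and S5-S8 reaches half of its change at 56% of that stretch.

Now back to S1, S5 and S8, at the close of the stretch. At 100% of the stretch of the path in which the bonds change, the electronic energy at B3LYP-D3(BJ)/ma-def2-SVP (with p functions on hydrogen) in a conductor-like polarizable continuum model of water is 5.8 kcal/mol above the complex of the two partners, with S1-S5 at 2.12 Å (bond order 0.96), S5-S8 at 3.40 Å (0.05). From the point at 100% of that stretch the energy has 2.7 kcal/mol yet to fall to the minimum at the product end of the path. The whole step carries a 3.1 kcal/mol reaction energy between the minima at the two ends of the path, in electronic energy at B3LYP-D3(BJ)/ma-def2-SVP (with p functions on hydrogen) in a conductor-like polarizable continuum model of water.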